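Here is the compound for your shape file: `Cc1ncn(C)[c:3]1[CH:1]1[CH2:2][CH2:6][N:4](c2ncncc2-c2ccc(F)c(Cl)c2)[CH2:7][CH2:5]1`. Start at the far end, at the phenyl ring with chlorine and fluorine on neighbouring carbons. That phenyl ring hangs on a pyrimidine, and the pyrimidine carbon next door to it carries N4, the nitrogen of a piperidine. From N4 the ring runs through C6, C2, C1, C5 and C7 and back to N4, and these atoms are the moving part. At the other end of the piperidine, C1 holds an imidazole through C3, and the atoms on either side of C3 each carry a methyl group. The step is a piperidine ring leaving its chair. In the chair, C3 on C1 is equatorial. Both energies and geometries were taken from OrbMol v2, a neural network potential.

The forecaster treated the piperidine as a saturated ring whose cost of leaving the chair sat near that of cyclohexane, with some adjustment for the nitrogen. Most of the barrier, the forecaster reasoned, came from neighbouring carbon-hydrogen bonds eclipsing as several ring torsions flattened at once. N4 was judged almost flat, giving its electrons to the electron-poor pyrimidine, and that seemed to offer fewer eclipsing partners and softer torsions, pulling both the barrier and the end form slightly below the carbocyclic values. The aryl group beside the attachment point, the forecaster thought, turned the pyrimidine out of plane and kept N4 a little pyramidal, which limited that reduction. The imidazole seemed to add little, with a pseudo-equatorial site open to it in the boat-like form, though its methyl group beside C3 might brush the hydrogens on C2 and C5 and nudge the barrier up. Through-space contacts were given no meaningful stabilising role.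

Now for the calculation, energies first and the ring itself after. The ring sets out as a chair and finishes as a boat-like form. Counting starts at the starting form, in gas-phase electronic energy. The step opens with a climb of 9.3 kcal/mol to the saddle point. The path was followed from a single initial conformer. The guess for the barrier, 10.0 kcal/mol, came out 0.7 kcal/mol too high. The step ends 4.3 kcal/mol above its start. The forecast of 5.2 kcal/mol for end minus start turned out 0.9 kcal/mol too high. That end form holds a return barrier of 5.0 kcal/mol. The potential mimics ωB97M-V with def2-TZVPD.

For the ring itself, keep your eye on N4, where the pyrimidine joins the piperidine. The total of the bond angles around N4 is about 350° in the chair, 359° at the saddle and about 355° in the boat-like form. Then step back and take the whole ring at once. The total pucker of the ring reads 0.58 Å at the transition state, against 0.56 Å in the chair and 0.75 Å in the boat-like form. The step ends short of the other chair, which was left out.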